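As drawn, the diene `[CH2:7]=[CH:9]/[CH:5]=[CH:8]/c1ccco1` carries a furan ring on C8, at one end of the chain C8, C5, C9, C7, while the other end, C7, is an unsubstituted methylene carbon. In `[CH2:1]=[CH:2]C=O` the aldehyde group stands on C2, and C1 is a plain methylene end. In the product `O=C[C@@H:2]1[CH2:7][CH:9]=[CH:5][C@@H:8](c2ccco2)[CH2:1]1` the bonds C7-C2 and C8-C1 are new bonds. C9-C5 rises to a double bond. C7-C9, C5-C8 and C2-C1 each drop to a single bond. At the transition state the reacting atoms form a ring of six atoms, and the path treated is the exo one with the enal s-cis.

From the structures alone, the forecaster reasoned that the furan ring would make the diene more nucleophilic and that the aldehyde group would make its partner a readier acceptor. It reasoned that the two groups should trim the barrier below that of a pair without such groups. For the reaction energy, the forecaster argued that the trade of two pi bonds for two sigma bonds should release much energy. It thought that the conjugation given up on both partners would temper that release.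

An energy needs its convention stated: the level is ωB97M-V/def2-TZVP//B3LYP-D3(BJ)/def2-SVP in the gas phase and the energies are given in electronic energy, unless something else is named; a barrier is counted from the separated molecules. For this saddle point the calculation gives a barrier of 18.3 kcal/mol in electronic energy above the separated molecules at ωB97M-V/def2-TZVP//B3LYP-D3(BJ)/def2-SVP in the gas phase. On the height of the climb, the blind forecast of 18.0 kcal/mol for the barrier in electronic energy above the separated molecules at ωB97M-V/def2-TZVP//B3LYP-D3(BJ)/def2-SVP in the gas phase came out 0.3 kcal/mol too low, which counts as a hit. The energy between the two sides comes out as a -42.0 kcal/mol reaction energy in electronic energy between the separate, relaxed molecules of the two sides at ωB97M-V/def2-TZVP//B3LYP-D3(BJ)/def2-SVP in the gas phase. The blind forecast of -35.0 kcal/mol for the reaction energy in electronic energy between the separate, relaxed molecules of the two sides at ωB97M-V/def2-TZVP//B3LYP-D3(BJ)/def2-SVP in the gas phase came out 7.0 kcal/mol too high.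

The same saddle point can also be referred to the complex that the two molecules form, which yields a barrier of 18.5 kcal/mol in electronic energy above the complex of the two partners at ωB97M-V/def2-TZVP//B3LYP-D3(BJ)/def2-SVP in the gas phase. At the level of the geometries themselves, counted from the complex of the two partners the barrier in electronic energy at B3LYP-D3(BJ)/def2-SVP in the gas phase is 2.5 kcal/mol higher than counted from the separated molecules. One caution: in a basis of this size each partner borrows the other's basis functions once the two are close, which lowers the complex and the transition state by a few kcal/mol against the separated molecules (basis-set superposition).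

Next comes the level of theory, with all structures kept fixed: on the geometries optimised at B3LYP-D3(BJ)/def2-SVP, the saddle point's and those of the minima on both sides, the barrier in electronic energy above the separated molecules in the gas phase comes to 12.7 kcal/mol at B3LYP-D3(BJ)/def2-SVP, 22.0 kcal/mol at B3LYP/6-31G(d), 15.8 kcal/mol at M06-2X/6-311+G(d,p), 10.3 kcal/mol at PBE0-D3(BJ)/def2-SVP and 18.3 kcal/mol at ωB97M-V/def2-TZVP. Against the geometry's own level, in electronic energy in the gas phase, the change from B3LYP-D3(BJ)/def2-SVP to B3LYP/6-31G(d)//B3LYP-D3(BJ)/def2-SVP raises the barrier, counted from the separated molecules, by 9.3 kcal/mol. For a second functional, in electronic energy in the gas phase, the change from B3LYP-D3(BJ)/def2-SVP to M06-2X/6-311+G(d,p)//B3LYP-D3(BJ)/def2-SVP raises the barrier, counted from the separated molecules, by 3.1 kcal/mol. In the remaining case, in electronic energy in the gas phase, the change from B3LYP-D3(BJ)/def2-SVP to PBE0-D3(BJ)/def2-SVP//B3LYP-D3(BJ)/def2-SVP lowers the barrier, counted from the separated molecules, by 2.4 kcal/mol.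

The medium is the final variable treated. With one continuum description, going from the gas phase to a conductor-like polarizable continuum model of acetonitrile at B3LYP-D3(BJ)/def2-SVP, in electronic energy, raises the barrier, counted from the separated molecules, by 1.5 kcal/mol, and going from the gas phase to the SMD (solvation model based on density) continuum model of acetonitrile at B3LYP-D3(BJ)/def2-SVP, in electronic energy, raises the barrier, counted from the separated molecules, by 1.2 kcal/mol. For the second solvent, going from the gas phase to a conductor-like polarizable continuum model of toluene at B3LYP-D3(BJ)/def2-SVP, in electronic energy, moves the barrier, counted from the separated molecules, by 0.8 kcal/mol, which counts as about the same; likewise, going from the gas phase to the SMD (solvation model based on density) continuum model of toluene at B3LYP-D3(BJ)/def2-SVP, in electronic energy, moves the barrier, counted from the separated molecules, by 0.8 kcal/mol, which counts as about the same.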